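`C/[CH:9]=[C:6](/C)[O:8][B:3](C)C.C[CH:4]=[O:7]`

A methyl group sits on each of C9, C6 and C4, and two methyl groups sit on B3, in the boron enolate `C/[CH:9]=[C:6](/C)[O:8][B:3](C)C` and the aldehyde `C[CH:4]=[O:7]`; the product side is the single molecule `C[C@H:9]([C:6](C)=[O:8])[C@@H:4](C)[O:7][B:3](C)C`. The step drawn here, read from left to right, is an aldol addition of a boron enolate to an aldehyde over a ring of six in which boron passes from the enolate's oxygen to the aldehyde's. The enolate has its double bond between C9 and C6, and its oxygen O8, on C6, holds the boron atom B3. The aldehyde carbon C4 is doubly bonded to O7. As drawn, the enolate double bond has the methyl group of C9 on the same side as O8 and opposite the methyl group of C6. On the product side, the new carbon-carbon bond C9-C4 joins the two starting molecules, and the new bond B3-O7 places boron on the former aldehyde oxygen. The bond O8-B3 is gone. C9-C6 drops to a single bond and C6-O8 rises to a double bond, which makes C6 and O8 the carbonyl group of a ketone. O7-C4 drops to a single bond. C9 and C4 are neighbouring stereocentres in the product, each drawn with a defined configuration. The two reaction energies told here are taken between the separate, relaxed molecules of the two sides, as the product side's energy less the reactant side's; geometries, harmonic frequencies and energies are all computed at B3LYP-D3(BJ)/def2-SVP in the gas phase; throughout this class two molecules become one. The electronic reaction energy of this step, -27.4 kcal/mol, becomes -23.2 kcal/mol with zero-point energy: the correction amounts to +4.2 kcal/mol. Every vibration keeps some energy even at absolute zero, its zero-point energy; two molecules end as one, so free motion has turned into further vibrations, and the product side holds more zero-point energy. Whatever the class, over 22,029 computed steps in which two molecules become one, the largest with 28 non-hydrogen atoms, the correction has a median of +4.5 kcal/mol, and four in five lie between +3.4 kcal/mol and +5.6 kcal/mol; a step of an unknown class can go by this: add 4.5 kcal/mol to its electronic reaction energy, give or take 1.1 kcal/mol. That count is mostly of cycloadditions, though, and a whole class of any kind can lie outside its margin. The 54 steps counted for this class have their median correction at +4.2 kcal/mol, and four in five of the corrections lie between +3.5 kcal/mol and +4.8 kcal/mol; this step's own correction lies inside that range. To estimate the reaction energy with zero-point energy of a further step of this class, add 4.2 kcal/mol to its electronic reaction energy and allow 0.7 kcal/mol, as far as that range reaches from the median; the margins told here describe the correction's spread, not the reaction energy's accuracy. Worked on this step, the rule by the count of molecules gives -22.9 kcal/mol; computed: -23.2 kcal/mol; 0.3 kcal/mol apart, inside the count's margin of 1.1 kcal/mol. The class's rule on this step: -27.4 kcal/mol plus 4.2 kcal/mol gives -23.2 kcal/mol, which is the computed value to the tenth; of the two the class's rule lands nearer.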